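`O=C/[CH:3]=[CH:8]/[CH2:4][N:5]=[N+:2]=[N-:9]`

Make N9-C3, break N5-C4: here is the step, `O=C/[CH:3]=[CH:8]/[CH2:4][N:5]=[N+:2]=[N-:9]>>O=C[C@H:3]([N:9]=[N+:2]=[N-:5])[CH:8]=[CH2:4]`.

The step drawn here, read from left to right, is a [3,3]-sigmatropic shift of an allylic azide (Winstein rearrangement).

On the left sits an open chain, an unsaturated aldehyde. The aldehyde carbon is bonded to C3, C8-C3 is drawn as a trans double bond, and C8 is bonded to the methylene carbon C4. The azide is attached to C4 through N5, and its chain runs N5, N2, N9, with the positive formal charge on N2 and the negative one on the free end N9. On the right sits a branched aldehyde with the azide and a vinyl group on one carbon. C3 now bears one hydrogen, the aldehyde group, C8 and N9, and it is drawn as a stereocentre. N9-C3 is the new bond and N5-C4 is lost. C8-C3 drops to a single bond, and C4-C8 rises to a double bond, with C4 as the terminal methylene end. N5 is now the free end of the azide and carries the negative formal charge.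

One set of geometries, optimised at B3LYP-D3(BJ)/def2-SVP, serves both levels; the energies are electronic, in the gas phase; a reaction energy is the difference between the reactant and the product, each at its lowest located minimum. This step's reaction energy reads 6.2 kcal/mol at B3LYP-D3(BJ)/def2-SVP and 4.9 kcal/mol at ωB97M-V/def2-TZVP: a shift of -1.3 kcal/mol. Over 108 counted steps of this class, the median shift is -1.6 kcal/mol and eight of ten fall between -2.5 kcal/mol and -0.5 kcal/mol; this step, one of those counted, lies inside that span. For a further step in this class, the estimate of the reaction energy at ωB97M-V/def2-TZVP is the value at B3LYP-D3(BJ)/def2-SVP less 1.6 kcal/mol, usually to within 1.1 kcal/mol (how far that span reaches from its median); that margin is on the change of level alone. This step by the rule: 6.2 kcal/mol less 1.6 kcal/mol comes to 4.6 kcal/mol, against 4.9 kcal/mol at ωB97M-V/def2-TZVP; the difference, 0.3 kcal/mol, is inside the margin.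

How often such an estimate holds was counted on some computed cases of the class; for further cases it may hold less often.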